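A: Here is what the forecaster looked at: `CC/[CH:7]=[CH:3]\[O:4][CH2:6][C:1]#[CH:5]>>CC[C@H:7]([CH:5]=[C:1]=[CH2:6])[CH:3]=[O:4]`. It thought at once of electrons shifting around a cycle of six atoms. It reasoned that no charges or radicals would be generated along the way.

B: Which six? Walk me along the chain as drawn.

A: C7 and C3 share the double bond, and the ethyl group stands on C7. O4 joins C3 to C6, a methylene carbon. C6 carries the triple bond C1-C5, and C5 is the terminal alkyne carbon. The two ends of that chain are C7 and C5. A new bond C7-C5 closes the ring.

B: And what has to give way elsewhere in the chain?

A: O4-C6 breaks. C3-O4 rises to a double bond and C7-C3 drops to a single bond. C6-C1 rises to a double bond and C1-C5 drops to a double bond. The product has an aldehyde at C3 and an allene across C5, C1 and C6, and C7 bears the ethyl group, C3 and C5.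

B: The step drawn here, read from left to right, is a propargyl Claisen-type [3,3]-sigmatropic rearrangement to an allene. What did the forecaster weigh for the height of the barrier?

A: It thought the ethyl group on C7 would raise the barrier slightly at the forming bond. The forecaster reasoned that the linear alkyne would leave the geometry of the forming bond a bit awkward, and it thought the new allene would be less stabilized than a simple alkene product. Both effects should push the barrier slightly up. The strong carbonyl should compensate for the loss of the alkyne.

B: And the ring at the top of the climb?

A: The forecaster pictured the breaking bond O4-C6 as stretched. The forecaster pictured the forming bond C7-C5 as still rather long. It reasoned that breaking and forming would balance with the carbonyl only partly developed. The forecaster concluded that the transition state would be central.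

B: Then on to the calculation. On what terms do its energies come?

A: What follows is electronic energy at ωB97M-V/def2-TZVP on geometries from B3LYP-D3(BJ)/def2-SVP in the gas phase wherever nothing else is named, with each barrier counted from the reactant at its lowest located minimum.

B: How high is the climb from the vinyl ether?

A: Keeping the structures of the saddle point and of the minima on both sides as B3LYP-D3(BJ)/def2-SVP gave them, the barrier in electronic energy above the reactant at its lowest located minimum in the gas phase is 26.8 kcal/mol at B3LYP-D3(BJ)/def2-SVP, 31.1 kcal/mol at M06-2X/6-311+G(d,p), 30.4 kcal/mol at M06-2X/6-31G(d), 31.9 kcal/mol at ωB97X-D/def2-TZVP and 31.2 kcal/mol at ωB97M-V/def2-TZVP. The blind forecast of 31.0 kcal/mol for the barrier in electronic energy above the reactant at its lowest located minimum at ωB97M-V/def2-TZVP//B3LYP-D3(BJ)/def2-SVP in the gas phase was 0.2 kcal/mol too low, which counts as a hit.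

B: Does a solvent continuum move it?

A: Going from the gas phase to the SMD (solvation model based on density) continuum model of acetonitrile at B3LYP-D3(BJ)/def2-SVP, in electronic energy, moves the barrier, counted from the reactant at its lowest located minimum, by 0.3 kcal/mol, which counts as about the same. Going from the gas phase to the SMD (solvation model based on density) continuum model of toluene at B3LYP-D3(BJ)/def2-SVP, in electronic energy, moves the barrier, counted from the reactant at its lowest located minimum, by 0.1 kcal/mol, which counts as about the same.

B: And the energy between the two ends of the step?

A: The calculation assigns the step a -23.3 kcal/mol reaction energy in electronic energy between the separate, relaxed molecules of the two sides at ωB97M-V/def2-TZVP//B3LYP-D3(BJ)/def2-SVP in the gas phase.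

B: How does the path run, and what sort of saddle point sits on it?

A: Along the path the bonds change in one stage. The saddle point has a single imaginary frequency of 522i cm-1. C7-C5 makes up 38% of the stretching of the two forming and breaking bonds in the imaginary mode, and O4-C6 makes up 62% of the stretching of the two forming and breaking bonds in the imaginary mode.

B: Take the new carbon-carbon bond in the geometry.

A: The path closes on C7-C5 measuring 1.52 Å at the product end of the path. The saddle point shows C7-C5 measuring 2.21 Å at the transition state. The forecast of 2.25 Å for C7-C5 was 0.04 Å too long, which counts as a hit.

B: The breaking bond next.

A: The path opens with O4-C6 measuring 1.41 Å at the reactant end of the path. The saddle point has O4-C6 measuring 1.78 Å at the transition state. The forecast of 1.95 Å for O4-C6 was 0.17 Å too long.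

B: What do the electrons do around the ring?

A: The charges are IAO charges and the bond orders are of Wiberg's kind, in the IAO basis, at B3LYP-D3(BJ)/def2-SVP. The two bonds drawn as made and broken stand with C7-C5 with a bond order of 0.32 at the transition state and O4-C6 with a bond order of 0.54. Toward the aldehyde, the ring has C3-O4 with a bond order of 1.33 and C7-C3 with a bond order of 1.49. Toward the allene, it has C6-C1 with a bond order of 1.35 and C1-C5 with a bond order of 2.45.

B: And the charges on the two atoms that part company?

A: The path takes the oxygen from a charge of -0.33 e on O4 at the reactant end of the path to a charge of -0.40 e on O4 at the transition state. It takes the methylene carbon from a charge of -0.05 e on C6 at the reactant end of the path to a charge of -0.12 e on C6 at the transition state.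

B: Where does all that place the saddle point along the path?

A: C7-C5 has made 33% of its change in bond order, and O4-C6 has made 44% of its change in bond order. The two forming and breaking bonds have made 38% of their change in bond order on average. The blind forecast that the transition state would be central does not hold: the transition state is early.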